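`C[C:6]#[N+:8][S-:3].CC(C)(C)[C:4]#[CH:9]>>CC(C)(C)[c:4]1[c:6](C)[n:8][s:3][cH:9]1`

`Fc1c(F)c(F)c([C:6]#[N+:8][S-:3])c(F)c1F.CC(C)(C)[C:4]#[CH:9]>>CC(C)(C)[c:4]1[c:6](-c2c(F)c(F)c(F)c(F)c2F)[n:8][s:3][cH:9]1`

The two reactions shown share their class: either one, taken from left to right as drawn, is a 1,3-dipolar cycloaddition of a nitrile sulfide to an alkyne.

The methyl member and the pentafluorophenyl member take the same alkyne as one of their two left-hand molecules: a terminal alkyne with a tert-butyl group on C4 and a hydrogen on C9, the two carbons joined by a triple bond. The other left-hand molecule is in each case a nitrile sulfide, an open chain of C6, N8 and S3 with a triple bond C6-N8, a formal positive charge on N8 and a formal negative charge on S3. On the right-hand side of each reaction stands a single neutral molecule that contains a five-membered ring. Its ring atoms run C4, C6, N8, S3, C9 and back to C4. Two bonds form, the same in both members: C6-C4 and S3-C9. The triple bonds C6-N8 and C4-C9 of the left-hand side are lost, while each of these atom pairs remains joined by a ring bond, and the two formal charges are gone as well. The one group that is changed stands on C6. In the methyl member it is a methyl group; in the pentafluorophenyl member it is a benzene ring carrying five fluorine atoms, joined to C6 through its one carbon without fluorine. On both sides of each reaction this group sits directly on C6, an atom whose bonds change, and on the right-hand side C6 is a ring atom bonded to C4 and N8.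

A difference of 1.0 kcal/mol or less is too close to call; above that, the lower reaction energy is the more negative or less positive one; reactants and products keep the structures optimised at B3LYP-D3(BJ)/def2-SVP, where their harmonic frequencies are computed as well; only the kind of energy changes; level and medium stay B3LYP-D3(BJ)/def2-SVP and the gas phase; for both members the reaction energy is taken between the separate, relaxed molecules of the two sides, right-hand side less left-hand side; each free energy is that of ideal gases at 1 atm and 298.15 K; both reactions join two molecules into one; the entropy lost with the free motion of two molecules enters only the free energy, with a plus sign. In electronic energy, -76.7 kcal/mol is computed as the reaction energy of the methyl member, -78.9 kcal/mol as that of the pentafluorophenyl member; the pentafluorophenyl member's reaction energy is the lower of the two, by 2.2 kcal/mol. The methyl member's reaction energy in free energy amounts to -59.4 kcal/mol, the pentafluorophenyl member's to -61.5 kcal/mol: the pentafluorophenyl member is lower in reaction energy by 2.1 kcal/mol. Subtracting the methyl member's reaction energy from the pentafluorophenyl member's gives the energy of a formal exchange: the pentafluorophenyl member's reaction forwards, the methyl member's backwards. From electronic energy to free energy, +17.3 kcal/mol is the shift of the methyl member's reaction energy and +17.4 kcal/mol that of the pentafluorophenyl member's: the difference goes from -2.2 kcal/mol to -2.1 kcal/mol, a change of 0.1 kcal/mol. For this class the count runs over 434 pairs, which draw on 325 reactions: by size, reaction energies shift by 17.2 kcal/mol in the median and differences change by 0.4 kcal/mol; eight in ten differences change by no more than 0.9 kcal/mol; for the 229 pairs that can be ranked in electronic energy, the ranking in free energy is the same in 205, reversed in none and too close to call in 24; this pair is one of the pairs counted for the class. On a further pair from this class, the difference in electronic energy serves as the estimate in free energy, to within 0.9 kcal/mol eight times out of ten; of the 229 ranked pairs the ranking survives in 205; for a single reaction energy the median shift is 17.2 kcal/mol: at least twice a difference's 0.4 kcal/mol; what is measured is the change of the kind of energy, not the error of the harmonic treatment. Held against that rule, this pair's difference changes by 0.1 kcal/mol, within the rule's 0.9 kcal/mol; in electronic energy as in free energy, the lower reaction energy belongs to the pentafluorophenyl member.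

How often such an estimate holds was counted on some computed cases of the class; for further cases it may hold less often.

With the geometries unchanged, a better level, ωB97M-V/def2-TZVP, gives electronic reaction energies of -81.8 kcal/mol for the methyl member and -87.7 kcal/mol for the pentafluorophenyl member.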